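The bonds that have to be made and broken come straight from the drawing, and we put it on the board: `[H]/N=[C:7](\[CH:4]=[N:1]\N)[C:9](C)(N)[CH3:5]>>C[C:9](N)=[CH2:5].N=[C:7]=[CH:4][NH:1]N`. One bond forms, N1-H5. Two bonds break, C5-H5 and C9-C7. C9-C5 rises to a double bond, C7-C4 rises to a double bond, and C4-N1 drops to a single bond.

Let us read the atoms one by one. C9 carries an amino group and two methyl groups, and one of those methyl carbons is C5. H5 starts on C5 and ends on N1, the nitrogen at the other end of the chain through C7 and C4. Losing C9-C7 splits the one molecule into two. We get `[CH2:5]=[C:9](C)N`, which holds C9 and C5, and `N=[C:7]=[CH:4][NH:1]N`, which holds C7, C4, N1 and the migrated H5. In that second product C7 is doubly bonded to its nitrogen and to C4. Now we count round the route of H5: N1, C4, C7, C9, C5, H5. At the saddle point these reacting atoms form a ring of six atoms.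

The saddle point and the minima on both sides were optimised at B3LYP-D3(BJ)/def2-SVP, in the gas phase. Every other level here is a single point on those structures. What does the dispersion term do to the barrier? What does going to M06-2X/def2-TZVP do, and what does going to ωB97M-V/def2-TZVP do? How high is the barrier at each level, and what is the reaction energy at each?

We fix the convention for what comes next: the level is B3LYP-D3(BJ)/def2-SVP in the gas phase and the energies are given in electronic energy, unless something else is named; a barrier is counted from the minimum at the reactant end of the path.

The dispersion term is our opening question. At B3LYP-D3(BJ)/def2-SVP, in electronic energy, the D3(BJ) dispersion term moves the barrier, counted from the minimum at the reactant end of the path, by 0.3 kcal/mol, which counts as about the same. Now the next level on our list. Set against B3LYP-D3(BJ)/def2-SVP, M06-2X/def2-TZVP//B3LYP-D3(BJ)/def2-SVP raises the barrier, counted from the minimum at the reactant end of the path, by 5.7 kcal/mol, both in electronic energy in the gas phase. And the remaining one. Set against B3LYP-D3(BJ)/def2-SVP, ωB97M-V/def2-TZVP//B3LYP-D3(BJ)/def2-SVP raises the barrier, counted from the minimum at the reactant end of the path, by 7.4 kcal/mol, both in electronic energy in the gas phase.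

With the shifts on the board, we write the barriers themselves, taking the levels in that same order. At the head of the column stands a barrier in electronic energy above the minimum at the reactant end of the path at B3LYP-D3(BJ)/def2-SVP in the gas phase that comes to 64.4 kcal/mol. Beneath it we write a barrier in electronic energy above the minimum at the reactant end of the path at B3LYP/def2-SVP//B3LYP-D3(BJ)/def2-SVP in the gas phase that comes to 64.7 kcal/mol. Next in the column comes a barrier in electronic energy above the minimum at the reactant end of the path at M06-2X/def2-TZVP//B3LYP-D3(BJ)/def2-SVP in the gas phase that comes to 70.1 kcal/mol. The column closes with a barrier in electronic energy above the minimum at the reactant end of the path at ωB97M-V/def2-TZVP//B3LYP-D3(BJ)/def2-SVP in the gas phase that comes to 71.8 kcal/mol.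

Now the reaction energies, in the same order of levels. A second column opens with a 39.4 kcal/mol reaction energy in electronic energy between the minima at the two ends of the path at B3LYP-D3(BJ)/def2-SVP in the gas phase. Under it stands a 38.1 kcal/mol reaction energy in electronic energy between the minima at the two ends of the path at B3LYP/def2-SVP//B3LYP-D3(BJ)/def2-SVP in the gas phase. Then we write a 37.5 kcal/mol reaction energy in electronic energy between the minima at the two ends of the path at M06-2X/def2-TZVP//B3LYP-D3(BJ)/def2-SVP in the gas phase. The board ends with a 39.0 kcal/mol reaction energy in electronic energy between the minima at the two ends of the path at ωB97M-V/def2-TZVP//B3LYP-D3(BJ)/def2-SVP in the gas phase.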